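`Br[C:5]#[N+:7][O-:3].O=C(C1CC1)[CH:1]=[CH2:4]>>O=C(C1CC1)[C@@H:1]1[O:3][N:7]=[C:5](Br)[CH2:4]1`

`[CH:5]#[N+:7][O-:3].O=C(C1CC1)[CH:1]=[CH2:4]>>O=C(C1CC1)[C@@H:1]1[O:3][N:7]=[CH:5][CH2:4]1`

The two reactions shown share their class: either one, taken from left to right as drawn, is a 1,3-dipolar cycloaddition of a nitrile oxide to an alkene.

What stays the same in the bromo member and the hydrogen member is the alkene partner: a vinyl ketone with a cyclopropyl ring on the carbonyl carbon. C1 is the alkene carbon attached to that carbonyl, and C4 is the methylene end. The other molecule on the left-hand side is the nitrile oxide, with a triple bond C5-N7, a positive charge on N7 and a negative charge on O3. The right-hand side of each reaction is one molecule, in which the two partners are joined in a ring of five atoms: C1, O3, N7, C5 and C4. That side has two bonds the left-hand side lacks: C5-C4 forms, and O3-C1 forms. C5-N7 drops to a double bond, and C4-C1 drops to a single bond. The formal charges on N7 and O3 are gone. The one group that is changed sits on C5: the bromo member carries a bromine atom there, the hydrogen member a hydrogen atom. On the left-hand side, C5 is the nitrile oxide carbon. On the right-hand side, it is the ring carbon bonded to C4 and double-bonded to N7. On both sides, the group stands directly on an atom whose bonds change.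

The same structures, those optimised at B3LYP-D3(BJ)/def2-SVP, are used at both levels; gas phase and electronic energy are common to the four reaction energies; either member's reaction energy is a difference between the separate, relaxed molecules of the two sides: right-hand side less left-hand side; lower means further towards the negative; at 1.0 kcal/mol or less apart, two reaction energies are too close to call.

The bromo member's reaction energy at M06-2X/def2-TZVP amounts to -54.1 kcal/mol, the hydrogen member's to -46.6 kcal/mol: the bromo member is lower in reaction energy by 7.5 kcal/mol.

The reaction energies at ωB97M-V/def2-TZVP are -57.9 kcal/mol (the bromo member) and -49.3 kcal/mol (the hydrogen member); the bromo member's reaction energy is the lower of the two, by 8.6 kcal/mol.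

The difference, the hydrogen member's reaction energy less the bromo member's, is itself a reaction energy: that of a formal exchange, the hydrogen member's reaction run forwards and the bromo member's run backwards.

As the level changes, the bromo member's reaction energy shifts by -3.8 kcal/mol, the hydrogen member's by -2.7 kcal/mol; the difference between the two changes by 1.1 kcal/mol, from +7.5 kcal/mol to +8.6 kcal/mol.

Within the class (865 counted pairs from 961 reactions), one reaction energy shifts by 4.3 kcal/mol and a pair's difference by 0.3 kcal/mol (median sizes); in eight pairs out of ten the difference changes by 0.7 kcal/mol at most; 595 pairs can be ranked at M06-2X/def2-TZVP, and at ωB97M-V/def2-TZVP the ranking is unchanged in 561, reversed in none and lost, as too close, in 34; this pair is part of that count.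

If a further pair from the class is to be judged, the difference at M06-2X/def2-TZVP serves as the estimate at ωB97M-V/def2-TZVP, to within 0.7 kcal/mol eight times out of ten; in 561 of the 595 ranked pairs the lower member stays the same; one reaction energy alone shifts by 4.3 kcal/mol in the median, at least double the 0.3 kcal/mol of a difference; the 0.7 kcal/mol reflects how the differences scatter, not how accurate either level is.

Held against that rule, this pair's difference changes by 1.1 kcal/mol, outside the rule's 0.7 kcal/mol; the bromo member stays the lower member, at M06-2X/def2-TZVP and at ωB97M-V/def2-TZVP.

How often such an estimate holds was counted on some computed cases of the class; for further cases it may hold less often.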